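Question: how high is the barrier of this step, and what does that number depend on when one saddle point can be quoted in several ways?

In `N#CC[N:3]=[N+:5]=[N-:1]` N3 carries a cyanomethyl group and stands at one end of the azide chain N3, N5, N1; in `[CH2:7]=[C:6](C#N)C#N` C6 bears two cyano groups and C7 is a bare methylene end. The reaction as drawn is `N#CC[N:3]=[N+:5]=[N-:1].N#C[C:6](C#N)=[CH2:7]>>N#CC[N:3]1[N:5]=[N:1][C:6](C#N)(C#N)[CH2:7]1`. As drawn, from left to right, this step is a 1,3-dipolar cycloaddition of an azide to an alkene. Two bonds form, N3-C7 and N1-C6, and N3, N5, N1, C6 and C7 close a five-membered ring in `N#CC[N:3]1[CH2:7][C:6](C#N)(C#N)[N:1]=[N:5]1`. C7-C6 drops to a single bond, and so does N3-N5.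

The forecaster reasoned that the two cyano groups on C6 would strongly lower the empty orbital of the alkene. It thought the filled orbital of the azide would donate into that empty orbital. The forecaster judged that the cyanomethyl group would weaken this donation slightly. It expected the good match to keep the barrier above the separated molecules down. The forecaster reasoned that two new sigma bonds would outweigh the loss of the azide's own stabilisation, and it expected a clearly exothermic step.

At the saddle point the reacting atoms form a ring of five atoms. What follows is electronic energy at ωB97M-V/def2-TZVP on geometries from B3LYP-D3(BJ)/def2-SVP in the gas phase, with each barrier counted from the separated molecules, wherever nothing else is named. The calculation finds a barrier that comes to 16.1 kcal/mol above the separated molecules, in electronic energy at ωB97M-V/def2-TZVP//B3LYP-D3(BJ)/def2-SVP in the gas phase. The blind forecast of 14.0 kcal/mol for the barrier in electronic energy above the separated molecules at ωB97M-V/def2-TZVP//B3LYP-D3(BJ)/def2-SVP in the gas phase proved 2.1 kcal/mol too low.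

Now the kind of energy. With the zero-point term in place, the saddle point stands at a barrier that comes to 17.1 kcal/mol above the separated molecules, in electronic energy with zero-point energy at ωB97M-V/def2-TZVP//B3LYP-D3(BJ)/def2-SVP in the gas phase. Enthalpy comes next, with a barrier that comes to 16.7 kcal/mol above the separated molecules, in enthalpy at ωB97M-V/def2-TZVP//B3LYP-D3(BJ)/def2-SVP in the gas phase.

The free energy of activation is the free energy of the transition state minus that of the starting state, and it is the quantity that enters the rate constant. The harmonic treatment yields a barrier that comes to 29.2 kcal/mol above the separated molecules, in free energy (harmonic, 1 atm) at ωB97M-V/def2-TZVP//B3LYP-D3(BJ)/def2-SVP in the gas phase. Treating the low modes after Grimme yields a barrier that comes to 29.9 kcal/mol above the separated molecules, in free energy (low modes after Grimme, 1 atm) at ωB97M-V/def2-TZVP//B3LYP-D3(BJ)/def2-SVP in the gas phase. Changing the standard state of the harmonic treatment gives a barrier that comes to 27.3 kcal/mol above the separated molecules, in free energy (harmonic, 1 M) at ωB97M-V/def2-TZVP//B3LYP-D3(BJ)/def2-SVP in the gas phase. Applying both changes gives a barrier that comes to 28.0 kcal/mol above the separated molecules, in free energy (low modes after Grimme, 1 M) at ωB97M-V/def2-TZVP//B3LYP-D3(BJ)/def2-SVP in the gas phase.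

Now the starting point of the count. The two partners also form a complex at the reactant end of the path, and that minimum is a zero of its own. The same saddle point then stands at a barrier that comes to 24.2 kcal/mol above the complex of the two partners, in electronic energy at ωB97M-V/def2-TZVP//B3LYP-D3(BJ)/def2-SVP in the gas phase. The gap between the two zeros has its own number. Counted from the complex of the two partners the barrier in electronic energy at B3LYP-D3(BJ)/def2-SVP in the gas phase is 10.5 kcal/mol higher than counted from the separated molecules. One caution: in a basis of this size each partner borrows the other's basis functions once the two are close, which lowers the complex and the transition state by a few kcal/mol against the separated molecules (basis-set superposition).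

What remains is where the step leads. The path shows a reaction energy that comes to -14.0 kcal/mol between the minima at the two ends of the path, in electronic energy at ωB97M-V/def2-TZVP//B3LYP-D3(BJ)/def2-SVP in the gas phase. The same path shows a reaction energy that comes to -7.7 kcal/mol between the minima at the two ends of the path, in electronic energy at B3LYP-D3(BJ)/def2-SVP in the gas phase. The separated partners give a reaction energy that comes to -22.1 kcal/mol between the separate, relaxed molecules of the two sides, in electronic energy at ωB97M-V/def2-TZVP//B3LYP-D3(BJ)/def2-SVP in the gas phase. The blind forecast of -28.0 kcal/mol for the reaction energy in electronic energy between the separate, relaxed molecules of the two sides at ωB97M-V/def2-TZVP//B3LYP-D3(BJ)/def2-SVP in the gas phase proved 5.9 kcal/mol too low.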